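The 4-chlorophenyl member is drawn as `C[C@@H:9]1[CH:3]=[C:7](c2ccc(Cl)cc2)[CH2:2][S:4]1(=O)=O>>C/[CH:9]=[CH:3]/[C:7](c1ccc(Cl)cc1)=[CH2:2].O=[S:4]=O`, and the fluoro member as `C[C@@H:9]1[CH:3]=[C:7](F)[CH2:2][S:4]1(=O)=O>>C/[CH:9]=[CH:3]/[C:7](F)=[CH2:2].O=[S:4]=O`.

One class holds both reactions shown: taken from left to right as drawn, either one is a cheletropic loss of sulfur dioxide from a 3-sulfolene to a diene.

Both reactions share one frame. On the left-hand side stands a single molecule, a five-membered ring of C9, C3, C7, C2 and S4, in which S4 carries two oxygen atoms, C9 carries a methyl group, and C3 and C7 are joined by the ring's double bond. On the right-hand side stand two separate molecules: sulfur dioxide, which contains S4 and its two oxygen atoms, and an open-chain diene with the carbon sequence C9, C3, C7, C2. C9-S4 and C2-S4 break, and on the right-hand side S4 has no bond to carbon. No pair of atoms is bonded on the right that is unbonded on the left. C9-C3 rises to a double bond, C7-C2 rises to a double bond, and C3-C7 drops to a single bond.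

One group distinguishes the two members, and it sits on C7: a fluorine atom in the fluoro member, and a 4-chlorophenyl ring bound through one of its carbon atoms in the 4-chlorophenyl member. On both sides of each reaction the group is bonded to C7, an atom whose bonds to C3 and C2 change. C7 has no bond to S4. On the left-hand side it stands next to C2, an end of a breaking bond, and on the right-hand side it is an inner carbon of the diene.

Both reaction energies are defined alike: the difference between the separate, relaxed molecules of the two sides, with the left-hand side subtracted; gas phase and electronic energy are common to the four reaction energies; a difference of 1.0 kcal/mol or less is too close to call; above that, the lower reaction energy is the more negative or less positive one; at neither level is a structure relaxed again: reactants and products stand as optimised at B3LYP-D3(BJ)/def2-SVP.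

At B3LYP-D3(BJ)/def2-SVP the 4-chlorophenyl member shows a reaction energy of 10.1 kcal/mol, the fluoro member one of 3.5 kcal/mol; the two differ by 6.6 kcal/mol, with the fluoro member the lower.

For the reaction energy at B3LYP-D3(BJ)/def2-TZVP the calculation returns 13.9 kcal/mol for the 4-chlorophenyl member and 8.2 kcal/mol for the fluoro member; the difference comes to 5.7 kcal/mol, and the lower value belongs to the fluoro member.

Subtracting the 4-chlorophenyl member's reaction energy from the fluoro member's gives the energy of a formal exchange: the fluoro member's reaction forwards, the 4-chlorophenyl member's backwards.

Between B3LYP-D3(BJ)/def2-SVP and B3LYP-D3(BJ)/def2-TZVP the shifts in reaction energy are +3.8 kcal/mol for the 4-chlorophenyl member, +4.7 kcal/mol for the fluoro member; that takes the difference from -6.6 kcal/mol to -5.7 kcal/mol: a change of 0.9 kcal/mol.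

The count for this class covers 397 pairs built from 293 reactions: this change of level shifts a reaction energy by 4.3 kcal/mol and the difference within a pair by 0.5 kcal/mol, median sizes; in eight pairs out of ten the difference changes by at most 1.1 kcal/mol; for the 300 pairs that can be ranked at B3LYP-D3(BJ)/def2-SVP, the ranking at B3LYP-D3(BJ)/def2-TZVP is the same in 274, reversed in none and too close to call in 26; this pair was itself counted.

For one more pair from the class, the difference at B3LYP-D3(BJ)/def2-SVP is kept as the estimate at B3LYP-D3(BJ)/def2-TZVP, with 1.1 kcal/mol either way covering eight cases out of ten; the lower member stays the lower in 274 of 300 pairs that can be ranked; the 0.5 kcal/mol of a difference compares with 4.3 kcal/mol for a reaction energy on its own: at least double; the accuracy of either level is not what these counts test.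

Held against that rule, this pair's difference changes by 0.9 kcal/mol, within the rule's 1.1 kcal/mol; the ranking is the same both times: the fluoro member lies lower at B3LYP-D3(BJ)/def2-SVP and at B3LYP-D3(BJ)/def2-TZVP.

How often such an estimate holds was counted on some computed cases of the class; for further cases it may hold less often.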